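The groups on the reacting atoms can be read straight from the drawing, `C[C:5](C)=[C:4]=O.CC(=O)[C:7]#[CH:9]>>CC(=O)[C:7]1=[CH:9][C:5](C)(C)[C:4]1=O`. On the ketene, C5 carries two methyl groups, and its neighbour C4 carries the oxygen. On the alkyne, C7 carries the acetyl group, and C9, at the open end, carries one hydrogen. C5-C9 and C4-C7 are the new bonds. C5-C4 drops to a single bond, and C7-C9 is drawn triple in the alkyne and double in the ring. The product is drawn with a four-membered ring, with the ketone inside it and the acetyl group on it.

As drawn, from left to right, this step is a [2+2] cycloaddition of a ketene with an alkyne to a cyclobutenone.

How high is the climb to the saddle point between these structures? And is that height one number, or does it depend on the kind of energy and the method quoted?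

For the numbers here, unless something else is named, an energy here is an electronic energy at ωB97M-V/def2-TZVP on geometries from B3LYP-D3(BJ)/def2-SVP in the gas phase, and a barrier is counted from the separated molecules. On that footing, the calculation has a barrier of 27.2 kcal/mol in electronic energy above the separated molecules at ωB97M-V/def2-TZVP//B3LYP-D3(BJ)/def2-SVP in the gas phase. This is the bare electronic figure, and the other kinds of energy can now be placed beside it one at a time.

With zero-point energy, the saddle point carries a barrier of 27.4 kcal/mol in electronic energy with zero-point energy above the separated molecules at ωB97M-V/def2-TZVP//B3LYP-D3(BJ)/def2-SVP in the gas phase. Seen from the level that built the geometries, going from electronic energy to electronic energy with zero-point energy at B3LYP-D3(BJ)/def2-SVP in the gas phase moves the barrier, counted from the separated molecules, by 0.2 kcal/mol, which counts as about the same.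

The enthalpy of activation is the heat content of the saddle point minus that of the separated molecules, with vibrations and thermal motion counted in. For this step, the enthalpy comes to a barrier of 26.9 kcal/mol in enthalpy above the separated molecules at ωB97M-V/def2-TZVP//B3LYP-D3(BJ)/def2-SVP in the gas phase. From the geometry level, going from electronic energy to enthalpy at B3LYP-D3(BJ)/def2-SVP in the gas phase moves the barrier, counted from the separated molecules, by 0.3 kcal/mol, which counts as about the same.

Next is the figure I plan with, free energy. With harmonic vibrations, the saddle point carries a barrier of 39.5 kcal/mol in free energy (harmonic, 1 atm) above the separated molecules at ωB97M-V/def2-TZVP//B3LYP-D3(BJ)/def2-SVP in the gas phase. From the geometry level, going from electronic energy to free energy (harmonic, 1 atm) at B3LYP-D3(BJ)/def2-SVP in the gas phase raises the barrier, counted from the separated molecules, by 12.3 kcal/mol.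

The treatment of the low modes is the next switch to try. Treated after Grimme, they give a barrier of 40.2 kcal/mol in free energy (low modes after Grimme, 1 atm) above the separated molecules at ωB97M-V/def2-TZVP//B3LYP-D3(BJ)/def2-SVP in the gas phase. On the geometry level, going from electronic energy to free energy (low modes after Grimme, 1 atm) at B3LYP-D3(BJ)/def2-SVP in the gas phase raises the barrier, counted from the separated molecules, by 13.0 kcal/mol.

The last switch on this line is the standard state. The harmonic treatment now gives a barrier of 37.6 kcal/mol in free energy (harmonic, 1 M) above the separated molecules at ωB97M-V/def2-TZVP//B3LYP-D3(BJ)/def2-SVP in the gas phase. Its counterpart from the geometry level is plain: going from electronic energy to free energy (harmonic, 1 M) at B3LYP-D3(BJ)/def2-SVP in the gas phase raises the barrier, counted from the separated molecules, by 10.4 kcal/mol. The Grimme treatment now gives a barrier of 38.3 kcal/mol in free energy (low modes after Grimme, 1 M) above the separated molecules at ωB97M-V/def2-TZVP//B3LYP-D3(BJ)/def2-SVP in the gas phase. From the geometry level, going from electronic energy to free energy (low modes after Grimme, 1 M) at B3LYP-D3(BJ)/def2-SVP in the gas phase raises the barrier, counted from the separated molecules, by 11.1 kcal/mol.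

What happens when the method changes and the atoms stay where they are? Keeping the structures of the saddle point and of the minima on both sides as B3LYP-D3(BJ)/def2-SVP gave them, the barrier in electronic energy above the separated molecules in the gas phase is 20.4 kcal/mol at B3LYP-D3(BJ)/def2-SVP, 26.0 kcal/mol at B3LYP/6-31G(d), 23.9 kcal/mol at B3LYP-D3(BJ)/def2-TZVP, 24.3 kcal/mol at ωB97X-D/def2-SVP and 27.2 kcal/mol at ωB97M-V/def2-TZVP. Taking these one by one, in electronic energy in the gas phase, the change from B3LYP-D3(BJ)/def2-SVP to B3LYP/6-31G(d)//B3LYP-D3(BJ)/def2-SVP raises the barrier, counted from the separated molecules, by 5.6 kcal/mol. Likewise, in electronic energy in the gas phase, the change from B3LYP-D3(BJ)/def2-SVP to B3LYP-D3(BJ)/def2-TZVP//B3LYP-D3(BJ)/def2-SVP raises the barrier, counted from the separated molecules, by 3.5 kcal/mol. And in electronic energy in the gas phase, the change from B3LYP-D3(BJ)/def2-SVP to ωB97X-D/def2-SVP//B3LYP-D3(BJ)/def2-SVP raises the barrier, counted from the separated molecules, by 3.9 kcal/mol.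

That leaves where the step leads, the cyclobutenone. The step has a reaction energy of -41.9 kcal/mol in electronic energy between the minima at the two ends of the path at B3LYP-D3(BJ)/def2-SVP in the gas phase. It also has a reaction energy of -42.1 kcal/mol in electronic energy between the minima at the two ends of the path at ωB97M-V/def2-TZVP//B3LYP-D3(BJ)/def2-SVP in the gas phase.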